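Problem as set. Take `C/[N:5]=[NH+:1]\[CH-:8]C.N[CH2:3]O>>C[NH:5][NH:1][CH:8](C)[CH:3](N)O`: a three-atom dipole unit C8, N1, N5 meets the C3-H3 bond of the small amino alcohol, and one molecule comes out. How high is the barrier, and which of the two new bonds, N5-H3 or C3-C8, has made the greater share of its change at the transition state? Convention for the answer: unless something else is named, an energy here is an electronic energy at B3LYP-D3/TZVP in the gas phase, and a barrier is counted from the separate reactants, each as the data set optimised it on its own. The RGD1 data set gives the energies, at B3LYP-D3/TZVP; ours, on the set's geometries, are the bond orders and charges, at B3LYP-D3(BJ)/def2-SVP; the set assigned the saddle point to this reaction with a trained classifier, and it reports no path followed from it at a DFT level.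

Solution. I read the drawn structures before anything else. In `C/[N:5]=[NH+:1]\[CH-:8]C` the carbon C8 carries the formal negative charge and N1 the formal positive one, with N5 double-bonded to N1 and bearing a methyl group. In `N[CH2:3]O` the carbon C3 carries an amino group, a hydroxyl group and H3. In the product `C[NH:5][NH:1][CH:8](C)[CH:3](N)O` all formal charges are gone. Bookkeeping on bonds: C3-C8 forms, N5-H3 forms, C3-H3 breaks. The drawn double bond N1-N5 drops to a single bond. The reacting atoms C3, H3, N5, N1 and C8 make a ring of five atoms at the saddle point.

Now the blind estimate, made from the structures alone. The forecaster reasoned that the amino and hydroxyl groups push lone-pair density onto C3, and that this should weaken the bond to H3 and make the hydrogen hydridic. It thought N5 a reasonable acceptor for such a hydrogen, and it thought C8 nucleophilic enough to bind C3, but it probably had the dipole's polarity backwards: in an azomethine imine like this one, the terminal nitrogen is the nucleophilic end and the carbon the electrophilic one. The forecaster argued that breaking a strong bond to hydrogen in a five-membered cyclic arrangement, with loss of the dipole's conjugation, should cost energy, and that the donor groups on C3 should keep that cost below what a plain hydrocarbon would demand. For the geometry, the forecaster pictured H3 close to the middle between C3 and N5, and it expected the two distances to hydrogen to be close to each other.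

How high is the climb? The calculation gives a barrier of 40.4 kcal/mol in electronic energy at B3LYP-D3/TZVP in the gas phase (above the separate reactants, each as the data set optimised it on its own). On the barrier: the blind forecast of 28.0 kcal/mol for the barrier in electronic energy at B3LYP-D3/TZVP in the gas phase (above the separate reactants, each as the data set optimised it on its own) came out 12.4 kcal/mol too low. For the two sides the calculation gives a -32.0 kcal/mol reaction energy in electronic energy at B3LYP-D3/TZVP in the gas phase (between the molecules of the two sides, each as the data set optimised it on its own). The way back has a reverse barrier in electronic energy at B3LYP-D3/TZVP in the gas phase (above the product as the data set optimised it on its own) that comes to 72.4 kcal/mol.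

Where does the hydrogen sit? The computed saddle point shows 2.60 Å for C3-C8 and 1.20 Å for N5-H3 and 1.53 Å for C3-H3 at the transition state. On the nitrogen side: the forecast of 1.38 Å for N5-H3 came out 0.18 Å too long. On the carbon side: the forecast of 1.32 Å for C3-H3 came out 0.21 Å too short.

How far has each bond come? A definition is needed here: by bond order is meant the Wiberg bond order in the IAO basis, by charge the IAO charge, at B3LYP-D3(BJ)/def2-SVP on the data set's geometries. On the two bonds to hydrogen: N5-H3 stands at 63% of its change in bond order at the transition state, and C3-H3 stands at 60% of its change in bond order. On the carbon-carbon bond: C3-C8 stands at 32% of its change in bond order. The direct comparison of the two new bonds: the bond order of N5-H3 at the transition state, 0.56, is larger than that of C3-C8, 0.30. Inside the dipole unit the calculation gives a C8-N1 bond order of 1.38 at the transition state and an N1-N5 bond order of 1.07. Averaged over the ring events, the three forming and breaking bonds have made 52% of their change in bond order on average. The computed charges on the transfer atoms are 0.17 e on H3 and -0.34 e on N5.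

In short: a barrier of 40.4 kcal/mol in electronic energy at B3LYP-D3/TZVP in the gas phase (above the separate reactants, each as the data set optimised it on its own); N5-H3 further along than C3-C8 at the transition state.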